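`C/[CH:4]=[N+:5](/C)[O-:2].CO/[CH:1]=[CH:7]/C#N`

I start with the ring of five reacting atoms: C4, N5, O2, C7 and C1. The step as drawn is `C/[CH:4]=[N+:5](/C)[O-:2].CO/[CH:1]=[CH:7]/C#N>>CO[C@@H:1]1[C@H:4](C)[N:5](C)[O:2][C@H:7]1C#N`. As drawn, from left to right, this step is a 1,3-dipolar cycloaddition of a nitrone to an alkene.

I read the partners. In the first molecule, C4 carries a methyl group and a double bond to N5. N5 carries a second methyl group and a formal positive charge. O2 sits on N5 with a formal negative charge. In the second molecule, C1 and C7 share a double bond. C1 bears the methoxy group and C7 bears the cyano group.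

Two bonds form: C4-C1 and O2-C7. C4-N5 drops to a single bond. C1-C7 drops to a single bond. The drawn product closes a five-membered ring. The transition state I follow is the endo one, with the cyano group as the reference group.

One saddle point, then. What number do I call its barrier? How far apart do the kinds of energy place it? How far does the method place it on unchanged geometries? I fix a starting convention. The level is ωB97M-V/def2-TZVP//B3LYP-D3(BJ)/def2-SVP in the gas phase, the energies are given in electronic energy and a barrier is counted from the separated molecules, unless something else is named.

For this saddle point, the calculation finds a barrier of 23.4 kcal/mol at ωB97M-V/def2-TZVP//B3LYP-D3(BJ)/def2-SVP in the gas phase, in electronic energy, above the separated molecules.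

Now I go through the kinds of energy in turn. Zero-point energy comes in, and I get a barrier of 24.7 kcal/mol at ωB97M-V/def2-TZVP//B3LYP-D3(BJ)/def2-SVP in the gas phase, in electronic energy with zero-point energy, above the separated molecules. Thermal terms are next, and the enthalpy entry is a barrier of 23.9 kcal/mol at ωB97M-V/def2-TZVP//B3LYP-D3(BJ)/def2-SVP in the gas phase, in enthalpy, above the separated molecules.

The free energy of activation is the free-energy gap between the saddle point and the starting molecules at a chosen temperature and standard state, the quantity that enters the rate constant.

With harmonic modes, I have a barrier of 38.1 kcal/mol at ωB97M-V/def2-TZVP//B3LYP-D3(BJ)/def2-SVP in the gas phase, in free energy (harmonic, 1 atm), above the separated molecules. The low modes are the next choice, and the Grimme treatment gives a barrier of 38.5 kcal/mol at ωB97M-V/def2-TZVP//B3LYP-D3(BJ)/def2-SVP in the gas phase, in free energy (low modes after Grimme, 1 atm), above the separated molecules. The standard state comes last. The harmonic treatment now gives a barrier of 36.2 kcal/mol at ωB97M-V/def2-TZVP//B3LYP-D3(BJ)/def2-SVP in the gas phase, in free energy (harmonic, 1 M), above the separated molecules. With the Grimme treatment, I reach a barrier of 36.6 kcal/mol at ωB97M-V/def2-TZVP//B3LYP-D3(BJ)/def2-SVP in the gas phase, in free energy (low modes after Grimme, 1 M), above the separated molecules.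

I return to the bare electronic energy and vary the method alone. One set of structures, the saddle point and the minima on both sides as optimised at B3LYP-D3(BJ)/def2-SVP, gives a barrier in electronic energy above the separated molecules in the gas phase of 16.6 kcal/mol at B3LYP-D3(BJ)/def2-SVP, 16.1 kcal/mol at B3LYP-D3(BJ)/6-31G(d), 21.7 kcal/mol at M06-2X/6-311+G(d,p), 20.9 kcal/mol at PBE0-D3(BJ)/def2-TZVP and 23.4 kcal/mol at ωB97M-V/def2-TZVP.

I set each one against the level of the geometry. For the first comparison, with B3LYP-D3(BJ)/def2-SVP as the reference, B3LYP-D3(BJ)/6-31G(d)//B3LYP-D3(BJ)/def2-SVP moves the barrier, counted from the separated molecules, by no more than 0.5 kcal/mol, in electronic energy in the gas phase: the two values count as about the same. For the second, with B3LYP-D3(BJ)/def2-SVP as the reference, M06-2X/6-311+G(d,p)//B3LYP-D3(BJ)/def2-SVP gives a barrier, counted from the separated molecules, that is 5.1 kcal/mol higher, in electronic energy in the gas phase. For the third, with B3LYP-D3(BJ)/def2-SVP as the reference, PBE0-D3(BJ)/def2-TZVP//B3LYP-D3(BJ)/def2-SVP gives a barrier, counted from the separated molecules, that is 4.3 kcal/mol higher, in electronic energy in the gas phase.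

Where does the step lead? The path shows a reaction energy of 1.0 kcal/mol at B3LYP-D3(BJ)/def2-SVP in the gas phase, in electronic energy, between the minima at the two ends of the path. The step has a reaction energy of -6.6 kcal/mol at ωB97M-V/def2-TZVP//B3LYP-D3(BJ)/def2-SVP in the gas phase, in electronic energy, between the minima at the two ends of the path.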